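What the forecaster could see was the drawn reaction, `C/C(=C\N)C[C:3](O)=[O:2].[H][H]>>C/C(=C\N)C[CH:3](O)[OH:2]`, the bonds that change, and the method to be used; what it could not see was any energy, any length or any charge from the calculation. The structures themselves say a good deal. Partner A is `[H][H]`, which bears Ha and Hb, and partner B is `C/C(=C\N)C[C:3](=[O:2])O`, which bears O2 and C3. Partner B carries a carboxylic acid group at the end of a chain, separated by a methylene group from an alkene that bears a methyl group and an amino group. In the product the acid carbon holds two hydroxyl groups and a hydrogen atom. To get there, C3-Hb forms, O2-Ha forms and Ha-Hb breaks, while C3-O2 drops to a single bond. The reacting atoms close a ring of four atoms at the transition state.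

From this alone the forecaster reasoned toward a barrier. It reasoned that a ring of four centres would suit the flow of electrons badly, since the hydrogen molecule was thought to offer no accessible empty orbital. The forecaster argued that the filled orbital of that molecule should overlap poorly with the carbonyl group. The forecaster also thought that the hydroxyl group of the acid would feed electron density into the carbonyl group, so that C3 should accept Hb reluctantly. The chain with its amino-substituted alkene was expected to count for nothing helpful. A very high barrier was therefore expected.

On geometry, the forecaster argued that the carbonyl carbon would have to pyramidalise to bind Hb, so that the contact of carbon and hydrogen should still be long at the saddle point. It reasoned that Ha could reach a lone pair on O2 with less effort, and it expected that distance to be the shorter of the two. The forecaster judged the reaction to be close to thermoneutral, and the transition state was expected to be central.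

The discussion now turns to the optimised saddle point, taking the geometry bond by bond. At the carbon end of the ring the optimised structure has C3-Hb measuring 1.64 Å at the transition state, against C3-Hb measuring 1.12 Å at the product end of the path. The blind forecast of 1.55 Å for C3-Hb at the transition state is 0.09 Å shorter than the calculated value and counts as a hit. At the oxygen end one finds O2-Ha measuring 1.25 Å, to be set beside O2-Ha measuring 0.97 Å at the product end of the path. For this second contact, the blind forecast of 1.30 Å for O2-Ha at the transition state is 0.05 Å longer than the calculated value and counts as a hit. The bond within partner A is stretched as well: the path shows Ha-Hb measuring 0.76 Å at the reactant end of the path and Ha-Hb measuring 1.08 Å at the transition state.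

How far each bond has come is a question of bond order as well as of length, and a convention is needed: the charges are IAO charges and the bond orders are of Wiberg's kind, in the IAO basis. By that yardstick C3-Hb stands at 34% of its change in bond order at the transition state, and O2-Ha stands at 38% of its change in bond order. For the bond being given up, Ha-Hb stands at 68% of its change in bond order. Over the whole set, the three forming and breaking bonds have made 47% of their change in bond order on average. As to where the saddle point lies along the path, the blind forecast that the transition state would be central holds: the transition state is central.

The charges show what happens to the two hydrogen atoms. Hb carries -0.03 e on Hb at the reactant end of the path and -0.23 e on Hb at the transition state. Its neighbour Ha carries 0.02 e on Ha at the reactant end of the path and 0.30 e on Ha at the transition state. Between the two molecules as wholes, partner A has given up 0.07 e of charge at the transition state.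

There remains the energy, and here too a convention comes before the numbers: barriers are counted from the complex of the two partners; unless something else is named they are given in electronic energy, in the gas phase, at B3LYP-D3(BJ)/def2-SVP. The two ends of the path are separated by a 0.6 kcal/mol reaction energy in electronic energy between the minima at the two ends of the path at B3LYP-D3(BJ)/def2-SVP in the gas phase. Single points with two other functionals on the same geometries give a 72.1 kcal/mol barrier in electronic energy above the complex of the two partners at M06-2X/def2-TZVP//B3LYP-D3(BJ)/def2-SVP in the gas phase and a 71.0 kcal/mol barrier in electronic energy above the complex of the two partners at ωB97M-V/def2-TZVP//B3LYP-D3(BJ)/def2-SVP in the gas phase. At the level of the geometry optimisation itself, the saddle point stands on a 69.4 kcal/mol barrier in electronic energy above the complex of the two partners at B3LYP-D3(BJ)/def2-SVP in the gas phase. Set against that figure, the blind forecast of 82.0 kcal/mol for the barrier in electronic energy above the complex of the two partners at B3LYP-D3(BJ)/def2-SVP in the gas phase lies 12.6 kcal/mol over the calculated value.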